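What did the forecaster have to work with? Only the drawn structures, the list of bonds that change, and the kind of calculation that was asked for. It had no geometry of the saddle point and no energy. The reactant is `C=CCC(O)C(C)(C)N`, with labels `C[C:4](C)([NH2:1])[CH:6](O)C[CH:2]=[CH2:5]`; the products are `C[C:4](C)=[NH:1]` and `[CH3:5][CH:2]1C[CH:6]1O`. The drawings show that N1 carries H1 and is bonded to C4, that C4 carries two methyl groups and is bonded to C6, and that C6 carries the hydroxyl group. One methylene group separates C6 from C2, and C2 is doubly bonded to the terminal C5. In the products the former H1 sits on C5, C6 and C2 are bonded within a three-membered ring, and C4 is doubly bonded to N1. Between the two drawings C5-H1 forms and C6-C2 forms, H1-N1 breaks and C6-C4 breaks. The reacting atoms form a ring of six atoms at the transition state.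

How high did the forecaster think the barrier would be? The forecaster reasoned that C6 would have to accept C2 while giving up C4, with only one methylene group between C6 and C2. It thought that a plain alkene should be a poor place to deliver a weakly acidic amine hydrogen. The forecaster argued that the hydroxyl group on C6 and the methyl groups on C4 would help somewhat, but it expected a very high barrier all the same. The forecaster reasoned that the products should lie above the reactant in energy, and it concluded that the transition state should therefore be late. It expected C6-C4 to be heavily stretched there and H1 to be largely handed over to C5.

The energies are electronic energies at B3LYP-D3/TZVP in the gas phase, each side as the set optimised it, each molecule on its own: the energies and the saddle point come from the RGD1 data set, which assigned the saddle point to this reaction with a trained classifier and reports no path followed from it at a DFT level. Ours are the bond orders (Wiberg, IAO basis) and the IAO charges, at B3LYP-D3(BJ)/def2-SVP on the set's geometries.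

What has to be known about the hydrogen is where it stands between its two partners. The optimised saddle point has a C5-H1 distance of 1.28 Å at the transition state, and the forecast of 1.28 Å for C5-H1 is exactly the calculated value and counts as a hit. On its other side lies an H1-N1 distance of 1.46 Å. The next question is how long the breaking carbon-carbon bond has become. The set's geometry shows a C6-C4 distance of 2.15 Å. On that bond, the forecast of 2.30 Å for C6-C4 is 0.15 Å longer than the calculated value and counts as a hit. The closing ring bond appears with a C6-C2 distance of 2.11 Å.

Lengths of different kinds of bond are hard to set against each other, and shares of the change in bond order are the fairer measure. For the hydrogen transfer, C5-H1 has made 58% of its change in bond order, and H1-N1 has made 62% of its change in bond order. For the carbon skeleton, C6-C4 has made 48% of its change in bond order, and C6-C2 has made 35% of its change in bond order. At the transition state, C5-H1 is further along than C6-C2. The two bonds that only change their order stand as C4-N1 with a bond order of 1.33 at the transition state and C2-C5 with a bond order of 1.34. How evenly is the change spread over the ring? The analysis returns a synchronicity of 0.88 at the transition state. On average the four forming and breaking bonds stand at 50% of their change in bond order at the transition state. On the look of the saddle point, the blind forecast that the transition state would be late does not hold: the transition state is central.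

Only now do the energies come in. How do the two sides compare? The data set has a reaction energy that comes to 23.5 kcal/mol. For the back reaction there is a reverse barrier above the separate products that comes to 62.4 kcal/mol. What remains is the forward climb, for which the calculation gives a barrier above the reactant that comes to 85.9 kcal/mol; the blind forecast of 88.0 kcal/mol for the barrier lies 2.1 kcal/mol over the calculated value.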